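Let us put the step on the board: `C[Si](C)(C)C/[CH:2]=[CH:1]\[O:9][CH2:6][C:8]#[CH:5]>>C[Si](C)(C)C[C@@H:2]([CH:5]=[C:8]=[CH2:6])[CH:1]=[O:9]`. We start with what sits where. C2 carries a trimethylsilylmethyl group, and C1 next to it carries O9. O9 is joined to C6, a methylene carbon, and C6 is joined to C8. C8 is the inner carbon of a triple bond whose terminal carbon is C5, which holds one hydrogen. Reading across the arrow, C2-C5 forms and O9-C6 breaks. C1-O9 rises to a double bond, C2-C1 drops to a single bond, C6-C8 rises to a double bond, and C5-C8 drops from a triple to a double bond. At the transition state the reacting atoms form a ring of six atoms: C2, C1, O9, C6, C8 and C5.

The step drawn here, read from left to right, is a propargyl Claisen-type [3,3]-sigmatropic rearrangement to an allene.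

From these structures alone, what would one expect? The forecaster reasoned that nothing here would call for an intermediate, and that the path should run in one stage. It thought that the trimethylsilylmethyl group on C2 would have only a small effect, since the transition state should be only weakly polar. The forecaster judged that the alkyne end would be a weaker nucleophile than an alkene end, and that the barrier should sit a little above that of the parent vinyl ether. The forecaster argued that the carbon-oxygen bond would be the weaker of the two, and that O9-C6 would therefore change before C2-C5. The forecaster expected a central transition state, since both bond changes should be well advanced there.

Now we turn to the calculation. Unless something else is named, an energy here is an electronic energy at B3LYP-D3(BJ)/def2-SVP in the gas phase, and a barrier is counted from the minimum at the reactant end of the path. The bond orders are of Wiberg's kind, in the IAO basis and the charges are IAO charges.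

Let us look at C2-C5 and O9-C6 along the path. 27% into the stretch of the path in which the bonds change, the electronic energy at B3LYP-D3(BJ)/def2-SVP in the gas phase stands at 25.1 kcal/mol above the minimum at the reactant end of the path; C2-C5 is 2.42 Å long (bond order 0.16), O9-C6 is 1.72 Å long (0.66).

How high is the transition state? The calculation gives a barrier in electronic energy above the minimum at the reactant end of the path at ωB97M-V/def2-TZVP//B3LYP-D3(BJ)/def2-SVP in the gas phase that comes to 32.7 kcal/mol. Beside it stands a barrier in electronic energy above the minimum at the reactant end of the path at B3LYP-D3(BJ)/def2-SVP in the gas phase that comes to 27.3 kcal/mol. The blind forecast of 28.0 kcal/mol for the barrier in electronic energy above the minimum at the reactant end of the path at B3LYP-D3(BJ)/def2-SVP in the gas phase came out 0.7 kcal/mol too high, which counts as a hit.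

Where on the way does the transition state lie? The transition state lies at 38% of the stretch of the path in which the bonds change. The blind forecast that the transition state would be central does not hold: the two forming and breaking bonds have made 39% of their change in bond order at the transition state, on average: by that measure (under 40% early, over 60% late) it is early; where it lies on the way, in per cent of the stretch, is another measure.

Do C2-C5 and O9-C6 change together or one after the other? O9-C6 is further along than C2-C5 at the transition state. O9-C6 is half changed at 39% of the stretch of the path in which the bonds change. C2-C5 is half changed at 55% of that stretch. The blind forecast that O9-C6 would change before C2-C5 along the path has the numbers leaning its way: they put O9-C6 ahead, though not by enough on every measure for a firm call. On the form of the path, the forecast that the path would run in one stage holds: along the path the bonds change in one stage.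

Then we return to C2-C5 and O9-C6. 75% into the stretch of the path in which the bonds change, the electronic energy at B3LYP-D3(BJ)/def2-SVP in the gas phase stands at 10.9 kcal/mol above the minimum at the reactant end of the path; C2-C5 is 1.87 Å long (bond order 0.72), O9-C6 is 2.23 Å long (0.11). The point at 75% of that stretch is not the path's end: its energy stands 32.8 kcal/mol above the minimum at the product end of the path. The step comes with a reaction energy in electronic energy between the minima at the two ends of the path at B3LYP-D3(BJ)/def2-SVP in the gas phase that comes to -21.9 kcal/mol.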